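`O=[CH:5][NH:1]C[C:7](O)=[O:8]`

Look at the ring of atoms in which the bonds change: N1, C5, O8 and C7, four reacting atoms that close into a ring at the saddle point. You can read the whole step off the drawn structures. The reactant is `O=[CH:5][NH:1]C[C:7](O)=[O:8]`, a chain in which the formyl carbon C5 hangs on the nitrogen N1, and the acid carbon C7 carries the carbonyl oxygen O8. The product is `O=[CH:5][O:8][C@:7]1(O)C[NH:1]1`. What has happened to the formyl group? It has left the nitrogen and now hangs on the oxygen. The bond N1-C5 breaks and the bond C5-O8 forms. What does the nitrogen do with the place left open? The bond N1-C7 forms, and with the methylene carbon between them the product holds a small ring of nitrogen and two carbons. The bond C7-O8 drops to a single bond, and C7 keeps its hydroxyl group.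

Now you have the step, and you can ask about its cost. How high is the saddle point above the chain? And how does that number depend on the level at which you ask? Before any energy, fix the convention: the level is B3LYP-D3(BJ)/def2-SVP in the gas phase and the energies are given in electronic energy, unless something else is named; a barrier is counted from the minimum at the reactant end of the path.

All structures along this path keep the shape found at that level, and the other levels are single points on them. For the climb itself, with the saddle point and the minima on both sides kept as optimised at B3LYP-D3(BJ)/def2-SVP, the barrier in electronic energy above the minimum at the reactant end of the path in the gas phase comes to 76.7 kcal/mol at B3LYP-D3(BJ)/def2-SVP, 77.1 kcal/mol at B3LYP/def2-SVP and 73.4 kcal/mol at ωB97M-V/def2-TZVP.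

What about the reaction energy? On the geometry's own level the calculation gives a 46.9 kcal/mol reaction energy in electronic energy between the minima at the two ends of the path at B3LYP-D3(BJ)/def2-SVP in the gas phase. Next to it stands a 46.8 kcal/mol reaction energy in electronic energy between the minima at the two ends of the path at B3LYP/def2-SVP//B3LYP-D3(BJ)/def2-SVP in the gas phase. The third level yields a 43.1 kcal/mol reaction energy in electronic energy between the minima at the two ends of the path at ωB97M-V/def2-TZVP//B3LYP-D3(BJ)/def2-SVP in the gas phase.

Now the shifts of the barrier. What does the dispersion term do here? The answer is that at B3LYP-D3(BJ)/def2-SVP, in electronic energy, the D3(BJ) dispersion term moves the barrier, counted from the minimum at the reactant end of the path, by 0.3 kcal/mol, which counts as about the same. And the step to the third level? Here, in electronic energy in the gas phase, the change from B3LYP-D3(BJ)/def2-SVP to ωB97M-V/def2-TZVP//B3LYP-D3(BJ)/def2-SVP lowers the barrier, counted from the minimum at the reactant end of the path, by 3.4 kcal/mol.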